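`CN=[C:5]=[N:2]c1ccccc1Cl.C[C:3](=[O:4])[OH:8]`

Which of the bonds N2-H8, C5-O4 and O8-H8 have to be made, and which broken, in `CN=[C:5]=[N:2]c1ccccc1Cl.C[C:3](=[O:4])[OH:8]>>C/N=[C:5](/[NH:2]c1ccccc1Cl)[O:4][C:3](C)=[O:8]`?

As drawn, from left to right, this step is an addition of a carboxylic acid to a carbodiimide over a ring of six, giving the O-acylisourea.

N2-H8 and C5-O4 form, and O8-H8 breaks.

What does each molecule bring to these bonds? The carbodiimide is `CN=[C:5]=[N:2]c1ccccc1Cl`. Its central carbon, C5, stands between two nitrogens and carries a double bond to each. One of these nitrogens, N2, bears a benzene ring with a chlorine on the ring carbon next to the one attached to N2. The other nitrogen, which has no label, bears a methyl group. The acid is `C[C:3](=[O:4])[OH:8]`, acetic acid. Its carbon C3 bears a methyl group, a double bond to O4 and a single bond to O8, and O8 bears H8.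

Which oxygen of the acid binds the carbodiimide? It is O4, the carbonyl oxygen, and it binds the central carbon C5. The hydroxyl oxygen O8 gives up H8 to N2.

What becomes of the multiple bonds at the reacting atoms? N2-C5 drops to a single bond. O4-C3 also drops to a single bond, and C3-O8 rises to a double bond.

What is new in the product, `C/N=[C:5](/[NH:2]c1ccccc1Cl)[O:4][C:3](C)=[O:8]`? O4 now bridges C3 and C5, O8 is the carbonyl oxygen, and N2 bears the former H8 beside its chlorinated ring.

The class here is one where two molecules meet at the saddle point; the barriers stand above the separated molecules, and B3LYP-D3(BJ)/def2-SVP supplied energies, geometries and harmonic frequencies, for ideal gases at 298.15 K, 1 atm each. A free energy of activation holds more than the electronic barrier: the changes in zero-point energy and thermal enthalpy, and the entropy change times minus the temperature. For this step the calculation gives 5.3 kcal/mol in electronic energy and 16.1 kcal/mol in free energy: its correction is +10.8 kcal/mol. Taken alone the entropy term amounts to +12.4 kcal/mol; joining two freely moving molecules into one unit at the saddle point trades translation and rotation for vibration. With 53 of the class's steps counted the median correction is +10.4 kcal/mol; four in five range from +9.5 kcal/mol to +11.4 kcal/mol; the step told here lies inside that range. Adding 10.4 kcal/mol to the electronic barrier of each of these steps gave the one in free energy to within 1.0 kcal/mol in at least four cases in five: the margin to keep. On this step the rule predicts 15.7 kcal/mol, the calculation finds 16.1 kcal/mol, 0.4 kcal/mol away, inside the margin.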